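`O=[C:3]=[CH:1]F.CC(C)[CH:6]=[O:7]>>CC(C)[C@H:6]1[C@H:1](F)[C:3](=O)[O:7]1`

`CC[CH:1]=[C:3]=O.CC(C)[CH:6]=[O:7]>>CC[C@H:1]1[C:3](=O)[O:7][C@@H:6]1C(C)C`

The pair shown is made of two reactions of a single class: from left to right as drawn, a [2+2] cycloaddition of a ketene with a carbonyl compound to a beta-lactone each time.

Both the fluoro member and the ethyl member start from the same aldehyde, with an isopropyl group on its carbonyl carbon C6 and with O7 as its carbonyl oxygen. Beside it on the left-hand side of each reaction stands a ketene, whose C1 and C3 are joined by a double bond. On the right-hand side of each reaction stands a single molecule, a beta-lactone. Its ring has four atoms. Going round it from C1, one meets C3, then O7, then C6, and C6 closes back onto C1. The right-hand side has two bonds that the left-hand side lacks: C1-C6 and C3-O7. C1-C3 drops to a single bond, and C6-O7 drops to a single bond. The one group that changes is the substituent on C1: a fluorine atom in the fluoro member, an ethyl group in the ethyl member. On the left-hand side it sits on the ketene's end carbon, an atom whose bonds change. On the right-hand side it sits on that same atom, now a ring carbon bonded to both C3 and C6.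

The reaction energies compared are electronic ones, from the single level B3LYP-D3(BJ)/def2-SVP; which member has the lower, that is the more negative, reaction energy is said only for differences above 1.0 kcal/mol; both reaction energies are defined alike: the difference between the separate, relaxed molecules of the two sides, with the left-hand side subtracted; reactants and products keep their gas-phase structures, and the solvent model is applied to these in a single-point calculation.

In the gas phase, -44.5 kcal/mol is computed as the reaction energy of the fluoro member, -34.8 kcal/mol as that of the ethyl member; the two differ by 9.7 kcal/mol, with the fluoro member the lower.

For the reaction energy in a conductor-like polarizable continuum model of toluene the calculation returns -44.7 kcal/mol for the fluoro member and -34.9 kcal/mol for the ethyl member; the difference comes to 9.8 kcal/mol, and the lower value belongs to the fluoro member.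

On paper, the ethyl member's reaction forwards and the fluoro member's backwards add up to an exchange, whose energy is the ethyl member's reaction energy less the fluoro member's.

The fluoro member's reaction energy shifts by -0.2 kcal/mol between the gas phase and the conductor-like model of toluene; the ethyl member's shifts by -0.1 kcal/mol; the difference was +9.7 kcal/mol and becomes +9.8 kcal/mol: a change of 0.1 kcal/mol.

Within the class (461 counted pairs from 357 reactions), by size, reaction energies shift by 0.2 kcal/mol in the median and differences change by 0.2 kcal/mol; eight in ten differences change by no more than 0.4 kcal/mol; 393 pairs can be ranked in the gas phase, and in the conductor-like model of toluene the ranking is unchanged in 387, reversed in none and lost, as too close, in 6; this pair was itself counted.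

On a further pair from this class, the difference in the gas phase serves as the estimate in the conductor-like model of toluene, to within 0.4 kcal/mol eight times out of ten; of the 393 ranked pairs the ranking survives in 387; single reaction energies are shifted no more than differences in this class: 0.2 kcal/mol against 0.2 kcal/mol in the median; the 0.4 kcal/mol reflects how the differences scatter, not how accurate the continuum model is.

For this pair the rule is off by 0.1 kcal/mol, a miss within the 0.4 kcal/mol that covers eight pairs in ten; the fluoro member stays the lower member, in the gas phase and in the conductor-like model of toluene.

How often such an estimate holds was counted on some computed cases of the class; for further cases it may hold less often.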